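Which bonds have to be made and broken, between which labelled atoms, when the open-chain reactant on the left of `CC(C)(C)[C:9](=[O:3])[N-:7][N+:4]#[C:8]c1ccc(F)cc1>>CC(C)(C)[c:9]1[o:3][c:8](-c2ccc(F)cc2)[n:4][n:7]1` becomes the ring on its right?

The step drawn here, read from left to right, is a ring closure of an N-acyl nitrile imine to a 1,3,4-oxadiazole.

One bond has to be made, C8-O3, and the drawing marks none as broken outright. The reactant is a neutral open chain in which O3, C9, N7, N4 and C8 stand in a row. O3 is the carbonyl oxygen, double-bonded to C9; C9 also carries a tert-butyl group and is singly bonded to N7. N7 bears a formal negative charge and N4, its neighbour, a formal positive charge. N4 is triply bonded to C8, and C8 carries a phenyl ring with fluorine para to it. The new bond C8-O3 joins the two ends of that row. The product is a five-membered ring of one oxygen, two nitrogens and two carbons, and it carries no formal charges. In a Kekulé drawing of the product, C9-O3 drops to a single bond and N7-C9 rises to a double bond. C8-N4 is drawn triple in the reactant and double in that Kekulé drawing. In the ring, C9 bears the tert-butyl group and C8 the fluorophenyl ring, with O3 between them.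

The two levels differ in how the energy is computed, not in the structures: the geometries are those of B3LYP-D3(BJ)/def2-SVP; reaction energies are differences between the reactant and the product, each at its lowest located minimum; all energies are electronic energies in the gas phase.

This step's reaction energy is -33.1 kcal/mol at B3LYP-D3(BJ)/def2-SVP and -42.8 kcal/mol at ωB97M-V/def2-TZVP; that is a shift of -9.7 kcal/mol.

For this class (134 counted steps), the median shift is -8.9 kcal/mol and eight of ten fall between -9.7 kcal/mol and -8.1 kcal/mol; this step, not one of those counted, lies at the lower end of that span.

For a further step in this class, take 8.9 kcal/mol off the value at B3LYP-D3(BJ)/def2-SVP, and the result estimates that step's reaction energy at ωB97M-V/def2-TZVP, allowing 0.8 kcal/mol, as far as that span reaches from the median; the margin is on the shift between the two levels alone, not on how accurate either level is.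

Applied to this step, the rule turns -33.1 kcal/mol into -42.0 kcal/mol (less 8.9 kcal/mol), where ωB97M-V/def2-TZVP gives -42.8 kcal/mol; the difference, 0.8 kcal/mol, is inside the margin; the rule aside, 9.7 kcal/mol separates the value at B3LYP-D3(BJ)/def2-SVP from the value at ωB97M-V/def2-TZVP.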